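In `COc1ccc(/[N:1]=[CH:7]/[C:5](C)=[N+:4]=[N-:8])cc1>>COc1ccc(-[n:1]2[cH:7][c:5](C)[n:4][n:8]2)cc1`, a para-methoxyphenyl group sits on N1, a hydrogen on C7 and a methyl group on C5. As drawn, from left to right, this step is a ring closure of an alpha-diazoimine to a 1,2,3-triazole. Beyond its benzene ring, the reactant is an open chain: N1 is the nitrogen of an imine whose carbon, C7, is bonded to C5, and C5 is the carbon of a diazo group. Within that diazo group, N4 stands in the middle with a formal positive charge, and N8 is the terminal nitrogen with a formal negative charge. The product carries no formal charges as drawn, and its five-membered ring runs N1, C7, C5, N4, N8 and back to N1. One bond is new on the product side, N1-N8, joining the terminal nitrogen to the imine nitrogen, and none is gone. Written with alternating single and double bonds, the ring has N1-C7 and C5-N4 each drop to a single bond and C7-C5 rise to a double bond. In the product, N1 has three neighbours: a carbon of the benzene ring, C7 and N8.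

By reaction energy is meant the difference between the minima at the two ends of the path; both levels are run on one set of geometries, from B3LYP-D3(BJ)/def2-SVP; the energies are electronic, in the gas phase. This step's reaction energy reads -21.7 kcal/mol at B3LYP-D3(BJ)/def2-SVP and -27.0 kcal/mol at ωB97M-V/def2-TZVP: a shift of -5.3 kcal/mol. For this class (38 counted steps), the shift has its median at -5.1 kcal/mol; -5.4 kcal/mol to -4.7 kcal/mol holds eight of ten; this step is among those counted and lies inside that span. On a further step of the class, its reaction energy at B3LYP-D3(BJ)/def2-SVP less 5.1 kcal/mol stands for the one at ωB97M-V/def2-TZVP, allowing 0.4 kcal/mol (how far the span above reaches from its median); it is the shift's spread that the margin measures: how near either level comes to the true value is another matter. For this step the rule yields -21.7 kcal/mol less 5.1 kcal/mol, that is -26.8 kcal/mol, against -27.0 kcal/mol at ωB97M-V/def2-TZVP; the difference, 0.2 kcal/mol, is inside the margin.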